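At the reactant end of the path stand two separate molecules, and the case under discussion is `C/[N+:8]([O-:1])=[CH:9]/c1ccccc1F.C[C:4]#[C:5]CC#N>>C[N:8]1[O:1][C:4](C)=[C:5](CC#N)[C@@H:9]1c1ccccc1F`. As drawn, from left to right, this step is a 1,3-dipolar cycloaddition of a nitrone to an alkyne.

The nitrone carries its formal charges on neighbouring atoms: N8 is positive and O1 negative. N8 also bears a methyl group and is double-bonded to C9, and C9 bears one hydrogen and a benzene ring with a fluorine beside the point of attachment. The alkyne holds a triple bond between C4 and C5; C4 bears a methyl group, and C5 bears a methylene group that carries the cyano group.

Two bonds form, C9-C5 and O1-C4. Each links one end of the three-atom unit O1, N8, C9 to one alkyne carbon, so a ring closes. In the product, drawn as `C[C:4]1=[C:5](CC#N)[C@H:9](c2ccccc2F)[N:8](C)[O:1]1`, that ring has five atoms: O1, N8, C9, C5 and C4. C9-N8 drops to a single bond, C5-C4 drops to a double bond, and the formal charges on N8 and O1 are gone. C9 now bears four different groups.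

The structures fix which atoms end up joined. The position of the transition state and the height of the barrier belong to the calculation. Throughout, unless something else is named, an energy here is an electronic energy at B3LYP-D3(BJ)/def2-SVP in the gas phase and a barrier is counted from the complex of the two partners. Bond orders are Wiberg bond orders in the IAO basis and charges are IAO charges.

The atoms to watch are C9 and C5 on one side of the forming ring, O1 and C4 on the other. Once 3% of the stretch of the path in which the bonds change lies behind, the electronic energy at B3LYP-D3(BJ)/def2-SVP in the gas phase has come to 11.9 kcal/mol above the complex of the two partners; C9-C5 measures 2.66 Å (bond order 0.05), O1-C4 measures 2.46 Å (0.07).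

Where along this stretch does the transition state lie? 43% of the stretch of the path in which the bonds change lies before the transition state.

How high is the barrier on this path? The climb comes out as a barrier that comes to 22.2 kcal/mol above the complex of the two partners, in electronic energy at B3LYP-D3(BJ)/def2-SVP in the gas phase. Beside it stands a barrier that comes to 23.1 kcal/mol above the complex of the two partners, in electronic energy at ωB97M-V/def2-TZVP//B3LYP-D3(BJ)/def2-SVP in the gas phase.

How far have the bond changes come at the transition state? Judged by how far the bond changes have come at the transition state, 33% on average (under 40% early, over 60% late), the transition state is early; the per cent of the stretch says where it lies on the way, which is another measure. The path has a single stage.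

C9-C5 and O1-C4 come up again at the next point. Once 49% of the stretch of the path in which the bonds change lies behind, the electronic energy at B3LYP-D3(BJ)/def2-SVP in the gas phase has come to 21.6 kcal/mol above the complex of the two partners; C9-C5 measures 2.12 Å (bond order 0.42), O1-C4 measures 2.00 Å (0.41).

From the point at 49% of that stretch the energy has 55.1 kcal/mol yet to fall to the minimum at the product end of the path. The calculation gives a reaction energy that comes to -33.5 kcal/mol between the minima at the two ends of the path, in electronic energy at B3LYP-D3(BJ)/def2-SVP in the gas phase.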